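In `N=[C:2]=[NH:4]` the carbon C2 stands between two nitrogens, joined to each by a double bond, and each nitrogen bears one hydrogen. In `C[C:1](=[O:9])[OH:5]` the carbon C1 carries a methyl group, the carbonyl oxygen O9 and the hydroxyl oxygen O5, which holds H5. The step as drawn is `N=[C:2]=[NH:4].C[C:1](=[O:9])[OH:5]>>C[C:1]([O:9][C:2](=N)[NH2:4])=[O:5]`. As drawn, from left to right, this step is an addition of a carboxylic acid to a carbodiimide over a ring of six, giving the O-acylisourea. Two bonds must form, C2-O9 and N4-H5, and O5-H5 must break. C1-O5 rises to a double bond, while O9-C1 and N4-C2 each drop to a single bond.

The forecaster pictured one concerted event through a six-membered ring, and it judged such a ring geometrically comfortable. The forecaster thought C2 strongly electrophilic and N4 a good proton acceptor. The forecaster reasoned that the carbonyl oxygen would be nucleophilic enough once the proton began to leave. It thought the effects of the methyl group on C1 would largely cancel. For the energy of the whole step, the forecaster reasoned that turning cumulated double bonds into a conjugated isourea should release energy.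

What follows is electronic energy at ωB97M-V/def2-TZVP on geometries from B3LYP-D3(BJ)/def2-SVP in the gas phase wherever nothing else is named, with each barrier counted from the separated molecules. The calculation places the saddle point at a barrier of 11.0 kcal/mol in electronic energy above the separated molecules at ωB97M-V/def2-TZVP//B3LYP-D3(BJ)/def2-SVP in the gas phase. The blind forecast of 17.0 kcal/mol for the barrier in electronic energy above the separated molecules at ωB97M-V/def2-TZVP//B3LYP-D3(BJ)/def2-SVP in the gas phase was 6.0 kcal/mol too high.

A second starting point is the complex that the two molecules form at the reactant end of the path. From that minimum the same saddle point stands at a barrier of 20.1 kcal/mol in electronic energy above the complex of the two partners at ωB97M-V/def2-TZVP//B3LYP-D3(BJ)/def2-SVP in the gas phase. The gap between the two zeros can also be read at the level that supplied the geometries. Counted from the complex of the two partners the barrier in electronic energy at B3LYP-D3(BJ)/def2-SVP in the gas phase is 12.8 kcal/mol higher than counted from the separated molecules. One caution: in a basis of this size each partner borrows the other's basis functions once the two are close, which lowers the complex and the transition state by a few kcal/mol against the separated molecules (basis-set superposition).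

The method of calculation is the next thing to vary. Keeping the structures of the saddle point and of the minima on both sides as B3LYP-D3(BJ)/def2-SVP gave them, the barrier in electronic energy above the separated molecules in the gas phase is 4.3 kcal/mol at B3LYP-D3(BJ)/def2-SVP, 11.2 kcal/mol at M06-2X/6-311+G(d,p), 2.9 kcal/mol at PBE0-D3(BJ)/def2-SVP, 8.0 kcal/mol at PBE0-D3(BJ)/def2-TZVP and 11.0 kcal/mol at ωB97M-V/def2-TZVP. Going from B3LYP-D3(BJ)/def2-SVP to M06-2X/6-311+G(d,p)//B3LYP-D3(BJ)/def2-SVP, in electronic energy in the gas phase, raises the barrier, counted from the separated molecules, by 6.9 kcal/mol. In the same comparison, going from B3LYP-D3(BJ)/def2-SVP to PBE0-D3(BJ)/def2-SVP//B3LYP-D3(BJ)/def2-SVP, in electronic energy in the gas phase, lowers the barrier, counted from the separated molecules, by 1.4 kcal/mol, and going from B3LYP-D3(BJ)/def2-SVP to PBE0-D3(BJ)/def2-TZVP//B3LYP-D3(BJ)/def2-SVP, in electronic energy in the gas phase, raises the barrier, counted from the separated molecules, by 3.7 kcal/mol.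

The surrounding medium comes last. Going from the gas phase to a conductor-like polarizable continuum model of acetonitrile at B3LYP-D3(BJ)/def2-SVP, in electronic energy, raises the barrier, counted from the separated molecules, by 5.2 kcal/mol, and going from the gas phase to the SMD (solvation model based on density) continuum model of acetonitrile at B3LYP-D3(BJ)/def2-SVP, in electronic energy, raises the barrier, counted from the separated molecules, by 5.9 kcal/mol. Likewise, going from the gas phase to a conductor-like polarizable continuum model of toluene at B3LYP-D3(BJ)/def2-SVP, in electronic energy, raises the barrier, counted from the separated molecules, by 2.9 kcal/mol, and going from the gas phase to the SMD (solvation model based on density) continuum model of toluene at B3LYP-D3(BJ)/def2-SVP, in electronic energy, raises the barrier, counted from the separated molecules, by 3.9 kcal/mol.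

The step leads on to the O-acylisourea. The path ends with a -7.9 kcal/mol reaction energy in electronic energy between the minima at the two ends of the path at ωB97M-V/def2-TZVP//B3LYP-D3(BJ)/def2-SVP in the gas phase. The geometries' own level gives a -7.5 kcal/mol reaction energy in electronic energy between the minima at the two ends of the path at B3LYP-D3(BJ)/def2-SVP in the gas phase. The whole step has a -17.1 kcal/mol reaction energy in electronic energy between the separate, relaxed molecules of the two sides at ωB97M-V/def2-TZVP//B3LYP-D3(BJ)/def2-SVP in the gas phase. The blind forecast of -20.0 kcal/mol for the reaction energy in electronic energy between the separate, relaxed molecules of the two sides at ωB97M-V/def2-TZVP//B3LYP-D3(BJ)/def2-SVP in the gas phase was 2.9 kcal/mol too low.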